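The forecaster's first thought on seeing `c1(/C=C/c2cc(OC[C@H]3CCCN3)cn[c:8]2[Cl:3])ccncc1.c1ccn[n-:1]1>>[Cl-:3].N1CCC[C@@H]1COc1cc([c:8](nc1)-[n:1]1cccn1)/C=C/c1ccncc1` was that the ring nitrogen beside C8 should take up negative charge and so make C8 the reactive carbon.

In kind, the step is an attack of an anion at a halogen-bearing aromatic carbon.

Reading the drawing: C8 sits in a pyridine ring and carries Cl3, and N1 is the anionic nitrogen of the pyrazolide. C8-N1 forms and Cl3-C8 breaks, and chloride leaves.

The forecaster expected a single, nearly concerted event with chloride as the leaving group and a stabilised azolide as the attacker. It assumed that any addition adduct would be very shallow. It pictured C8 pyramidalised at the transition state. The new C8-N1 bond should be well formed there, and Cl3-C8 should be stretched beyond its normal length.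

For the barrier, the forecaster judged the pyrazolide a delocalised anion and a modest nucleophile. It argued that a naked anion should react readily all the same. The two partners were expected to bind each other strongly beforehand, through the pyrrolidine amine hydrogen and the polarised ring hydrogens. The forecaster reasoned that part of this binding must be given up to reach the attacking geometry. It also expected a cost from disturbing the pyridine ring. The forecaster inferred its barrier from these costs.

Energies next: energies are gas-phase free energy (Grimme's treatment of low modes, 298 K, 1 atm), measured from the two partners' complex, except where stated.

Both energies and geometries rest on a neural network potential named OrbMol v2.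

How high is the step? The calculation arrives at a 15.0 kcal/mol barrier. The path started from one starting conformer.

The blind guess of 17.0 kcal/mol for the barrier lies 2.0 kcal/mol over the calculated value.

For the overall step there is a reaction energy of -32.3 kcal/mol, from the first minimum to the last, the products lying together as one complex.

Now the two changing bonds, and a note on terms: bond orders (Wiberg) and charges are those of GFN2-xTB.

The saddle point has a C8-N1 bond order of 0.40 at the saddle point and a Cl3-C8 bond order of 0.90.

Between the partners, the pyrazolide has given up charge at the saddle point, and the substrate has taken up charge at the saddle point.

Lengths come next. For the new bond, the computed structures give C8-N1 at 1.42 Å in the path's last minimum and a C8-N1 distance of 1.98 Å at the saddle.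

The guess of 1.85 Å for C8-N1 is 0.13 Å shorter than the calculated value.

For the bond to chlorine, the computed structures give Cl3-C8 at 1.74 Å at the path's start and a Cl3-C8 distance of 1.80 Å at the saddle point.

The forecast of 2.15 Å for Cl3-C8 is 0.35 Å longer than the calculated value. The potential was trained to match ωB97M-V in def2-TZVPD. A shift fitted to DFT on steps of this kind lowered the energy of the saddle point by three tenths of a kcal/mol.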